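The labels in `C/[N:8]=[C:2](\C(F)(F)F)[O:5][c:4]1ccc([N+](=O)[O-])cc1>>C[N:8]([C:2](C(F)(F)F)=[O:5])[c:4]1ccc([N+](=O)[O-])cc1` name the bonds to make and break: C4-N8 forms and C4-O5 breaks. The step drawn here, read from left to right, is a Chapman rearrangement.

One molecule stands on each side of the arrow, and both hold the same atoms. The left-hand molecule is an aryl imidate. Its central carbon, C2, carries a trifluoromethyl group and is bonded to two heteroatoms: N8 by a double bond and O5 by a single bond. N8 bears a methyl group, which gives it two carbon neighbours, C2 and the methyl carbon. O5 links C2 to C4. C4 belongs to a six-membered benzene ring, and the ring carbon opposite C4 bears a nitro group.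

The right-hand molecule is an amide, with the trifluoroacetyl unit on nitrogen. N8 now has three carbon neighbours: the methyl carbon, C2 and C4. O5 has a single neighbour, C2, and is the carbonyl oxygen of the amide. The aryl carbon C4 passes from O5 to N8, two atoms that are both bonded to C2 on each side of the arrow. O5-C2 rises to a double bond, and C2-N8 drops to a single bond. The ring is attached through oxygen on the left and through nitrogen on the right.

Reaction energies are differences between the reactant and the product, each at its lowest located minimum; the two levels differ in how the energy is computed, not in the structures: the geometries are those of B3LYP-D3(BJ)/def2-SVP; electronic energies in the gas phase are used throughout. At B3LYP/def2-SVP this step's reaction energy is -17.5 kcal/mol; at B3LYP-D3(BJ)/def2-SVP it is -19.8 kcal/mol: a shift of -2.3 kcal/mol. Over 151 counted steps of this class, the median shift is -2.4 kcal/mol and eight of ten fall between -3.4 kcal/mol and -1.7 kcal/mol; among those counted, this step lies inside that span. Given a further step of the class, take 2.4 kcal/mol off its reaction energy at B3LYP/def2-SVP to estimate the one at B3LYP-D3(BJ)/def2-SVP, allowing 1.0 kcal/mol, that span's farthest reach from its median; it is the shift's spread that the margin measures: how near either level comes to the true value is another matter. For this step the rule yields -17.5 kcal/mol less 2.4 kcal/mol, that is -19.9 kcal/mol; at B3LYP-D3(BJ)/def2-SVP the calculation gives -19.8 kcal/mol, a gap of 0.1 kcal/mol, inside the margin.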